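Trifluoromethyl and cyano groups stand on or next to the reacting atoms in `N#C[C:9]1=[C:10](C#N)[C@:1]2(C(F)(F)F)[CH:3]=[CH:4][C@H:11]1[CH2:2][CH2:5]2>>N#C[c:9]1[c:10](C#N)[c:1](C(F)(F)F)[cH:3][cH:4][cH:11]1.[CH2:2]=[CH2:5]`.

The step drawn here, read from left to right, is a retro-Diels-Alder loss of an alkene from a bicyclooctadiene to an arene.

What is the reactant? In `N#C[C:9]1=[C:10](C#N)[C@:1]2(C(F)(F)F)[CH:3]=[CH:4][C@H:11]1[CH2:2][CH2:5]2`, two bridgehead carbons, C1 and C11, are joined by three bridges of two carbons each. One bridge runs from C1 through C10 and C9 to C11, with a double bond C10-C9. A second runs from C1 through C3 and C4 to C11, with a double bond C4-C3. The third runs from C1 through C5 and C2 to C11 and is saturated.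

What sits at the reacting atoms? C1 bears the trifluoromethyl group and C11 a hydrogen. C5 and C2 are methylene carbons. C10, next to C1, and C9, next to C11, each bear a cyano group. C3 and C4 each bear a hydrogen.

Which bonds break? Two do: C1-C5 and C11-C2. This releases the methylene pair as ethene, `[CH2:2]=[CH2:5]`, in which C2-C5 rises to a double bond.

What is new in the other product? In `N#C[c:9]1[cH:11][cH:4][cH:3][c:1](C(F)(F)F)[c:10]1C#N`, the six carbons C1, C10, C9, C11, C4 and C3 form an arene ring. C1-C10, C1-C3, C9-C11 and C11-C4, drawn single in the reactant, gain double-bond character as ring bonds. C10-C9 and C4-C3 are now arene ring bonds too. C1 now has two ring neighbours and the trifluoromethyl group, and C11 has two ring neighbours and its hydrogen.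

The geometries come from B3LYP-D3(BJ)/def2-SVP; the barriers, electronic energies in the gas phase, count from the reactant at its lowest located minimum. This step's barrier is 31.2 kcal/mol at B3LYP-D3(BJ)/def2-SVP and 28.7 kcal/mol at B3LYP-D3(BJ)/def2-TZVP: it moves by -2.5 kcal/mol. That move has a median of -2.5 kcal/mol in its class (124 steps computed alike) and runs from -2.8 kcal/mol to -2.2 kcal/mol in eight of ten: this step lies inside that span. The barrier at B3LYP-D3(BJ)/def2-TZVP of a next step computed alike is estimated by its barrier at B3LYP-D3(BJ)/def2-SVP with the class's median added, give or take 0.3 kcal/mol: of the steps counted, eight of ten or more bear that out. If nothing is added, this step's barrier at B3LYP-D3(BJ)/def2-SVP is 2.5 kcal/mol off the one at B3LYP-D3(BJ)/def2-TZVP; the class's median added gives a sum of 28.7 kcal/mol, 0.0 kcal/mol away: within the allowance. The 124 steps counted include this step. On the same geometries the more reliable ωB97M-V/def2-TZVP gives this step a barrier of 38.0 kcal/mol.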